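Question: for the hydrogen shift in `Clc1ccc([C@@H:1]2C[CH:4]=[CH:5][CH:7]=[CH:8]2)cc1>>Clc1ccc([C:1]2=[CH:8][CH:7]=[CH:5][CH2:4]C2)cc1`, how far does the computed barrier differ from one level of theory to another when the structures are kept as they are?

Answer. One bond has to be made, H1-C4, and one has to be broken, H1-C1. In the reactant `Clc1ccc([C@@H:1]2C[CH:4]=[CH:5][CH:7]=[CH:8]2)cc1` the hydrogen H1 stands on C1, the ring carbon that also bears the chlorophenyl group. From C1 a chain of ring carbons runs through C8, C7 and C5 to C4, with C8-C7 and C5-C4 drawn as double bonds. In the product `Clc1ccc([C:1]2=[CH:8][CH:7]=[CH:5][CH2:4]C2)cc1` the hydrogen stands on C4. The double bonds are redrawn along the chain: C1-C8 rises to a double bond, C8-C7 drops to a single bond, C7-C5 rises to a double bond, and C5-C4 drops to a single bond. The six-membered carbon ring and the chlorophenyl group stay as drawn, and C1 is now part of the diene.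

The saddle point and the two minima were optimised at B3LYP-D3(BJ)/def2-SVP in the gas phase; each of the four other levels is a single point on those structures. Two things are open. What does each change of level do to the barrier of this step? And how high is the barrier at each level?

A convention is needed before any energy is named: what follows is electronic energy at B3LYP-D3(BJ)/def2-SVP in the gas phase wherever nothing else is named, with each barrier counted from the reactant at its lowest located minimum.

The shifts are taken from the level of the optimisation, one functional name after another and, for the last pair, one basis set after another. In the calculation, going from B3LYP-D3(BJ)/def2-SVP to PBE0-D3(BJ)/def2-SVP//B3LYP-D3(BJ)/def2-SVP, in electronic energy in the gas phase, lowers the barrier, counted from the reactant at its lowest located minimum, by 1.8 kcal/mol. Next, going from B3LYP-D3(BJ)/def2-SVP to ωB97M-V/def2-TZVP//B3LYP-D3(BJ)/def2-SVP, in electronic energy in the gas phase, raises the barrier, counted from the reactant at its lowest located minimum, by 2.3 kcal/mol. With the third name and the basis set of the optimisation, going from B3LYP-D3(BJ)/def2-SVP to ωB97X-D/def2-SVP//B3LYP-D3(BJ)/def2-SVP, in electronic energy in the gas phase, raises the barrier, counted from the reactant at its lowest located minimum, by 2.4 kcal/mol. For the other basis set under that name, going from B3LYP-D3(BJ)/def2-SVP to ωB97X-D/def2-TZVP//B3LYP-D3(BJ)/def2-SVP, in electronic energy in the gas phase, raises the barrier, counted from the reactant at its lowest located minimum, by 2.7 kcal/mol.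

Now the heights themselves, for the transfer of H1 from C1 to C4: with the saddle point and the minima on both sides kept as optimised at B3LYP-D3(BJ)/def2-SVP, the barrier in electronic energy above the reactant at its lowest located minimum in the gas phase comes to 38.8 kcal/mol at B3LYP-D3(BJ)/def2-SVP, 36.9 kcal/mol at PBE0-D3(BJ)/def2-SVP, 41.0 kcal/mol at ωB97M-V/def2-TZVP, 41.1 kcal/mol at ωB97X-D/def2-SVP and 41.5 kcal/mol at ωB97X-D/def2-TZVP.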